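Student: How high is the barrier when `[NH2+]=[C-]O` adds to `CC(N)(O)CO`, and what does the transition state look like?

Let us begin with what a forecaster could see, and what not. It had the drawn structures, the list of changing bonds, and the question. It had no number from any calculation. The labelled reaction is `O[C-:2]=[NH2+:6].CC(N)(O)[CH2:7]O>>CC(N)(O)[CH:7](O)[CH:2](O)[NH2:6]`. In the reactant `O[C-:2]=[NH2+:6]`, C2 carries a hydroxyl group and is drawn with a double bond to N6. In the reactant `CC(N)(O)[CH2:7]O`, C7 carries a hydroxyl group and H7. In the product `CC(N)(O)[CH:7](O)[CH:2](O)[NH2:6]`, C2 sits between C7 and H7. C7-H7 breaks. C2-H7 forms, and C7-C2 forms as well. The three reacting atoms make a ring of three atoms at the transition state.

The forecaster reasoned that the nitrogen and the oxygen on C2 both feed electron density into that carbon. It thought that this would make C2 a poor electrophile, so that the barrier should be raised. The forecaster argued that the hydroxyl group on C7 would weaken the bond to H7 somewhat. It expected polar contacts between the hydroxyl and amino groups of the two reactants to bring the barrier down again by some amount. On geometry, the forecaster pictured H7 as roughly shared between the two carbons, and it expected C7-H7 to be clearly stretched. It expected C7-C2 to be only partly made and still long. The forecaster judged that a demanding barrier should push the transition state toward the product side, while it thought that a strong release of energy should pull it toward the reactant side. The forecaster concluded that the two pulls would leave the transition state central.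

The energies are electronic energies at B3LYP-D3/TZVP in the gas phase, each side as the set optimised it, each molecule on its own: the energies and the saddle point come from the RGD1 data set, which assigned the saddle point to this reaction with a trained classifier and reports no path followed from it at a DFT level. Ours are the bond orders (Wiberg, IAO basis) and the IAO charges, at B3LYP-D3(BJ)/def2-SVP on the set's geometries.

Take the geometry of the three-atom ring at the saddle point, bond by bond. The optimised structure has C7-H7 measuring 1.78 Å at the transition state. For this breaking bond, the forecast of 1.40 Å for C7-H7 came out 0.38 Å too short. The hydrogen's new partner comes next, with C2-H7 measuring 1.12 Å. Between the two carbons the calculation finds C7-C2 measuring 2.45 Å. The forecast of 2.15 Å for C7-C2 came out 0.30 Å too short.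

The bond orders describe the same picture in another currency. They come out as a bond order of 0.14 for C7-H7, a bond order of 0.78 for C2-H7 and a bond order of 0.45 for C7-C2. Set against each bond's whole change between reactant and product, C7-H7 has made 85% of its change in bond order, and C2-H7 has made 85% of its change in bond order. For the carbon-carbon bond, C7-C2 has made 48% of its change in bond order. Over the whole ring, the three forming and breaking bonds have made 73% of their change in bond order on average. As to where the saddle point stands between the two sides, the blind forecast that the transition state would be central does not hold: the transition state is late.

Now the energies, which answer the other part of your question. The step as a whole shows a -47.9 kcal/mol reaction energy. For the way back the computed figure is a 71.6 kcal/mol reverse barrier above the product. In the forward direction the two reactants face a 23.8 kcal/mol barrier above the separate reactants. On that height, the blind forecast of 38.0 kcal/mol for the barrier came out 14.2 kcal/mol too high.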